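In `CC/[CH:5]=[N+:4](/C)[O-:9].CCC[CH:1]=[CH2:3]>>CCC[C@@H:1]1[C@H:5](CC)[N:4](C)[O:9][CH2:3]1`, C5 carries an ethyl group and one hydrogen and is double-bonded to N4; N4 bears a methyl group and a formal positive charge, and its neighbour O9 a formal negative charge. On the alkene, C1 carries a propyl group and C3 is a bare methylene end. The step drawn here, read from left to right, is a 1,3-dipolar cycloaddition of a nitrone to an alkene. Two bonds form, C5-C1 and O9-C3, while C5-N4 and C1-C3 each drop to a single bond. The atoms C1, C3, O9, N4 and C5 make up the five-membered ring of the drawn product, and the ethyl, propyl and methyl groups stay on the atoms that held them.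

The saddle point and the minima on both sides were optimised at B3LYP-D3(BJ)/def2-SVP, and every other level named here is a single point on those geometries. At the saddle point the reacting atoms form a ring of five atoms, and the approach is exo with respect to the propyl group. How high is the barrier at the level of the geometry? What do the other levels give for this saddle point, and how far apart do the numbers stand?

Unless something else is named, barriers are counted from the separated molecules and given in electronic energy, in the gas phase, at B3LYP-D3(BJ)/def2-SVP. For this exo saddle point, the calculation gives a 12.1 kcal/mol barrier at B3LYP-D3(BJ)/def2-SVP in the gas phase, in electronic energy, above the separated molecules. Taking the basis set next, the step has a 17.1 kcal/mol barrier at B3LYP-D3(BJ)/def2-TZVP//B3LYP-D3(BJ)/def2-SVP in the gas phase, in electronic energy, above the separated molecules. A change of both functional and basis set brings a 17.2 kcal/mol barrier at ωB97X-D/6-311+G(d,p)//B3LYP-D3(BJ)/def2-SVP in the gas phase, in electronic energy, above the separated molecules.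

What of the whole step, from the two reactants to the closed ring? The level of the geometry yields a reaction energy of -26.8 kcal/mol at B3LYP-D3(BJ)/def2-SVP in the gas phase, in electronic energy, between the separate, relaxed molecules of the two sides. With the other basis set there stands a reaction energy of -19.5 kcal/mol at B3LYP-D3(BJ)/def2-TZVP//B3LYP-D3(BJ)/def2-SVP in the gas phase, in electronic energy, between the separate, relaxed molecules of the two sides. The remaining level has a reaction energy of -28.9 kcal/mol at ωB97X-D/6-311+G(d,p)//B3LYP-D3(BJ)/def2-SVP in the gas phase, in electronic energy, between the separate, relaxed molecules of the two sides.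

How far, then, do the barriers lie from the one at the level of the geometry? Set against B3LYP-D3(BJ)/def2-SVP, B3LYP-D3(BJ)/def2-TZVP//B3LYP-D3(BJ)/def2-SVP raises the barrier, counted from the separated molecules, by 5.0 kcal/mol; both barriers are in electronic energy in the gas phase. In the same reckoning, set against B3LYP-D3(BJ)/def2-SVP, ωB97X-D/6-311+G(d,p)//B3LYP-D3(BJ)/def2-SVP raises the barrier, counted from the separated molecules, by 5.1 kcal/mol; both barriers are in electronic energy in the gas phase.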